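The diene `[CH2:8]=[CH:6]/[CH:1]=[CH:7]/C(F)(F)F` carries a trifluoromethyl group on C7, one end of its four-carbon chain; the other end, C8, is a plain methylene. Between them stand C1 and C6. The alkene `[CH2:9]=[CH:2]C(N)=O` has a primary amide group on C2 and a methylene end at C9.

Which bonds must change to reach `NC(=O)[C@@H:2]1[CH2:9][CH2:8][CH:6]=[CH:1][C@H:7]1C(F)(F)F`? C8-C9 forms and C7-C2 forms, so the two substituted carbons end up as neighbours in a six-membered carbocycle. C8-C6, C1-C7 and C9-C2 each drop to a single bond, and C6-C1 rises to a double bond.

What does the saddle point look like? The reacting atoms form a ring of six atoms there, the diene is s-cis, and the approach is exo. This structure and the minima on both sides were optimised at B3LYP-D3(BJ)/def2-SVP in the gas phase; every other level named below is a single point on those structures.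

How high is the barrier, and how does the number differ from level to level? A convention comes before any energy: unless something else is named, an energy here is an electronic energy at B3LYP-D3(BJ)/def2-SVP in the gas phase, and a barrier is counted from the separated molecules.

For the climb to the saddle point the calculation gives a barrier of 8.3 kcal/mol in electronic energy above the separated molecules at B3LYP-D3(BJ)/def2-SVP in the gas phase. With the same functional and another basis set it comes out as a barrier of 14.2 kcal/mol in electronic energy above the separated molecules at B3LYP-D3(BJ)/def2-TZVP//B3LYP-D3(BJ)/def2-SVP in the gas phase. The next level yields a barrier of 6.6 kcal/mol in electronic energy above the separated molecules at PBE0-D3(BJ)/def2-SVP//B3LYP-D3(BJ)/def2-SVP in the gas phase. Then come a barrier of 12.5 kcal/mol in electronic energy above the separated molecules at ωB97X-D/def2-SVP//B3LYP-D3(BJ)/def2-SVP in the gas phase and a barrier of 16.0 kcal/mol in electronic energy above the separated molecules at ωB97X-D/6-311+G(d,p)//B3LYP-D3(BJ)/def2-SVP in the gas phase. The remaining level has a barrier of 16.5 kcal/mol in electronic energy above the separated molecules at ωB97M-V/def2-TZVP//B3LYP-D3(BJ)/def2-SVP in the gas phase.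

What does ring closure release? At the geometry's own level there is a reaction energy in electronic energy between the separate, relaxed molecules of the two sides at B3LYP-D3(BJ)/def2-SVP in the gas phase that comes to -48.8 kcal/mol. The computed counterpart at the level taken up just before is a reaction energy in electronic energy between the separate, relaxed molecules of the two sides at ωB97M-V/def2-TZVP//B3LYP-D3(BJ)/def2-SVP in the gas phase that comes to -49.0 kcal/mol.

How do the barriers stand against the geometry's own level? Going from B3LYP-D3(BJ)/def2-SVP to B3LYP-D3(BJ)/def2-TZVP//B3LYP-D3(BJ)/def2-SVP, in electronic energy in the gas phase, raises the barrier, counted from the separated molecules, by 5.9 kcal/mol. Going from B3LYP-D3(BJ)/def2-SVP to PBE0-D3(BJ)/def2-SVP//B3LYP-D3(BJ)/def2-SVP, in electronic energy in the gas phase, lowers the barrier, counted from the separated molecules, by 1.7 kcal/mol. Going from B3LYP-D3(BJ)/def2-SVP to ωB97X-D/def2-SVP//B3LYP-D3(BJ)/def2-SVP, in electronic energy in the gas phase, raises the barrier, counted from the separated molecules, by 4.3 kcal/mol. Going from B3LYP-D3(BJ)/def2-SVP to ωB97X-D/6-311+G(d,p)//B3LYP-D3(BJ)/def2-SVP, in electronic energy in the gas phase, raises the barrier, counted from the separated molecules, by 7.8 kcal/mol. Going from B3LYP-D3(BJ)/def2-SVP to ωB97M-V/def2-TZVP//B3LYP-D3(BJ)/def2-SVP, in electronic energy in the gas phase, raises the barrier, counted from the separated molecules, by 8.3 kcal/mol.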